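A: How high is the barrier for this step?

B: Let us read the drawing first, a ring ketone meeting an iridium complex: `c1ccc([C@@H]2C[C:7](=[O:3])C[C@H](c3ccccc3)S2)cc1.[IrH+:1]<-1<-2<-3<-4<-5(<-[cH]6[cH]4[cH]1[cH]3[cH-]26)[N:5](S(=O)(=O)c1ccc(C)cc1)CC[NH2:4]5>>c1ccc([C@@H]2C[C@@H:7]([OH:3])C[C@H](c3ccccc3)S2)cc1.[Ir+:1]1<-2<-3<-4<-5(<-[cH]6[cH]5[cH-]4[cH]3[cH]26)[N:5](CC[NH:4]1)S(c1ccc(C)cc1)(=O)=O`

A: What kind of step is this?

B: What happens here is the reduction of a carbonyl group by an iridium hydride and the amine bound beside it.

A: What gave you the shapes?

B: Behind energies and coordinates stands the neural network potential OrbMol v2.

A: What sits on the metal?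

B: In the starting complex Ir1 holds cyclopentadienyl and a tosylated ethylenediamine. The tosyl group is on N5, H4 is on N4, and an ethane bridge joins those nitrogens. The whole is neutral, as the charges drawn on the metal and on its ring cancel.

A: And the ketone?

B: C7 carries O3 and sits in a ring that also holds sulfur. A phenyl group stands on each ring carbon bonded to that sulfur, and C7 becomes a stereocentre in the product.

A: Which atoms move?

B: In the drawing C7-H1 and O3-H4 form, and Ir1-H1 and N4-H4 break.

A: Are the partners apart at either minimum?

B: At the start and at the end the two drawn molecules lie together as a single complex.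

A: Do the hydride and the proton travel in one motion, or does one wait for the other?

B: At the transition state the hydride lies nearer to carbon than to the metal but still bridges both, and the proton is on the move. At the start Ir1-H1 is 1.58 Å, at the saddle point 1.82 Å. At the transition state C7-H1 is 1.23 Å, at the end 1.10 Å. N4-H4 is 1.02 Å at the start and 1.22 Å in the transition structure. At the end O3-H4 comes to 0.97 Å. The saddle-point length of O3-H4 is left out, as the method fixes it less well.

A: What path does the hydride take between the metal and C7?

B: The angle Ir1-H1-C7 measures 152° at the saddle.

A: How far along is the carbonyl group at that stage?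

B: At the saddle point O3-C7 stands at 1.33 Å; it is 1.21 Å at the start and 1.42 Å at the end.

A: And how do the nitrogens hold on to the metal?

B: Ir1-N4 measures 2.09 Å at the saddle, against 2.15 Å at the start and 1.93 Å at the end. At the transition state Ir1-N5 stands at 2.07 Å; it is 2.11 Å at the start and 2.03 Å at the end.

A: Now the energies, please.

B: OrbMol v2 aims to copy ωB97M-V/def2-TZVPD, and a small network taught at that level on like steps corrected the electronic energies.

A: Then back to my first question.

B: Counting starts at the starting form, in gas-phase electronic energy. This step has an activation barrier of 19.5 kcal/mol. The barrier counts from a single conformer and arrangement of the partners, and a lower one is not ruled out.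

A: Where does the product complex lie?

B: The second minimum sits 3.6 kcal/mol above the first. The same saddle point gives a barrier that comes to 15.9 kcal/mol for the way back.

A: Any caveat on those energies?

B: The electronic energies contain no zero-point energy, and a hydrogen moves in this step.

A: And the rest of the cycle?

B: Just this step of the cycle was calculated.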